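In `CC(=O)[C:9](=[CH2:2])[CH2:5][O:4][S@:7](C)=O>>CC(=O)[C:9]([CH2:2][S@@:7](C)(=O)=[O:4])=[CH2:5]`, an acetyl group sits on C9, the carbon that joins the methylene carbons C2 and C5, and a methyl group and an oxo oxygen sit on S7. As drawn, from left to right, this step is a [2,3] rearrangement of an allyl sulfinate to an allyl sulfone. The reactant is an allyl sulfinate: C2 is the terminal carbon of the double bond to C9, C5 bears O4, and O4 is singly bonded to S7, which has no bond to C2 or C5. The product is an allyl sulfone with its sulfur on C2, and C5 is now the terminal carbon of the double bond to C9. On the product side, C2-S7 is new and C5-O4 is gone. C2-C9 drops to a single bond, C9-C5 rises to a double bond, and O4-S7 rises to a double bond. S7 has three neighbours in the reactant and four in the product, where it bears two oxo oxygens, the methyl group and C2. In the reactant the carbonyl carbon of the acetyl group stands next to the double bond at C9, and in the product it stands next to the new double bond at C9. The geometries come from B3LYP-D3(BJ)/def2-SVP and stay the same at both levels; electronic energies in the gas phase are used throughout; a reaction energy is the difference between the reactant and the product, each at its lowest located minimum. At B3LYP-D3(BJ)/def2-SVP this step's reaction energy is 1.4 kcal/mol; at B3LYP-D3(BJ)/def2-TZVP it is -13.7 kcal/mol; that is a shift of -15.1 kcal/mol; so the reaction energy changes sign with the level. In this class, with 97 steps counted, the shift has a median of -14.5 kcal/mol, eight of ten from -15.4 kcal/mol to -13.2 kcal/mol; among those counted, this step lies inside that span. For a further step in this class, take 14.5 kcal/mol off its reaction energy at B3LYP-D3(BJ)/def2-SVP to estimate the one at B3LYP-D3(BJ)/def2-TZVP, with a margin of 1.3 kcal/mol, as far as that span reaches from the median; what the margin covers is the shift's spread among the counted steps, not the error of either level. Worked on this step, 1.4 kcal/mol less 14.5 kcal/mol makes -13.1 kcal/mol; the value computed at B3LYP-D3(BJ)/def2-TZVP is -13.7 kcal/mol; 0.6 kcal/mol apart, inside the margin.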